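Which bonds have to be made and which broken in `C1[C@]2([C@H](C(C)(C)[C@H](C1)Br)CC[C@](O)(C)[C@@H]2CC[C:4](=[CH2:9])C(CO)=O)C.C1CCC[CH:1]C1>>[C@@]1(O)(C)CC[C@@H]2[C@@](CC[C@H](Br)C2(C)C)(C)[C@H]1CC[C:4](C(=O)CO)[CH2:9][CH:1]1CCCCC1`? C9-C1 forms, and no bond is drawn as breaking; C9-C4 drops to a single bond. The step is an attack of a carbon radical on the methylene end of an alkene that bears a carbonyl group. What sits on the reacting atoms? C9 carries two hydrogens besides its link to C4. C4 bears the carbonyl group, itself joined to a hydroxymethyl group, and a chain of two methylene groups. That chain is attached to a system of two fused six-membered rings, which carries the bromine and a hydroxyl group. C1 is the radical carbon of the cyclohexyl radical. In the product as drawn, the unpaired electron stands on C4.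

A sceptic wants the lengths before anything else. How long is the double bond in the substrate? The substrate has C9-C4 of length 1.33 Å at the path's start. How close have C9 and C1 come at the saddle point, and what has become of C9-C4 there? The saddle point shows C9-C1 at 2.34 Å in the transition state, with a C9-C4 distance of 1.36 Å at the saddle. And in the product? The computed structure has a C9-C1 distance of 1.55 Å at the product end, with C9-C4 of length 1.49 Å at the product end of the path.

What does the step cost? Here, numbers mean gas-phase free energy (low modes treated after Grimme, 298 K, 1 atm), counted from the partners' complex. The source of energies and structures is a neural network potential named OrbMol v2. How high is the step, then? The computation returns a barrier that comes to 6.2 kcal/mol. And where does it finish? The step comes with a -30.2 kcal/mol reaction energy from the first minimum to the last. The barrier counts from one conformer and arrangement of the partners, and a lower one may exist. The potential imitates ωB97M-V in def2-TZVPD.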